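`[CH:3]#[N+:4][CH2-:6].COc1ccc(C[C:2]#[CH:5])cc1>>COc1ccc(C[C:2]2=[CH:5][CH2:6][N:4]=[CH:3]2)cc1`

`[CH:3]#[N+:4][CH2-:6].COC(=O)CC[C:2]#[CH:5]>>COC(=O)CC[C:2]1=[CH:5][CH2:6][N:4]=[CH:3]1`

Taken from left to right as drawn, the one reaction is a 1,3-dipolar cycloaddition of a nitrile ylide to an alkyne and so is the other.

One thing differs between the two drawings: the group on the methylene attached to C2, a 4-methoxyphenyl ring in the 4-methoxyphenyl member and a (methoxycarbonyl)methyl group in the (methoxycarbonyl)methyl member. On the left-hand side of each reaction stand two molecules. One is the nitrile ylide, with C3 triply bonded to a positively charged N4, and N4 joined to the negatively charged methylene carbon C6. The other is a terminal alkyne, with hydrogen on C5 and the side chain on C2. On the right-hand side stands one uncharged molecule with a five-membered ring of C2, C5, C6, N4 and C3. The right-hand side has two bonds that the left-hand side lacks: C3-C2 and C6-C5. No connection between atoms is lost. The triple bond C2-C5 is a double bond in the ring, and the carbon-nitrogen triple bond of the ylide is a double bond there too. The changed group sits further off on both sides: one methylene stands between it and C2, an atom whose bonds change.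

The four numbers rest on the structures optimised at B3LYP-D3(BJ)/def2-SVP, on which the harmonic frequencies are computed at the same level; one definition serves both members: right-hand side less left-hand side, taken between the separate, relaxed molecules of the two sides; which member has the lower, that is the more negative, reaction energy is said only for differences above 1.0 kcal/mol; the level B3LYP-D3(BJ)/def2-SVP and the gas phase are common to the four reaction energies; each free energy is that of ideal gases at 1 atm and 298.15 K; both reactions join two molecules into one; the entropy lost with the free motion of two molecules enters only the free energy, with a plus sign.

In electronic energy, -92.8 kcal/mol is computed as the reaction energy of the 4-methoxyphenyl member, -92.6 kcal/mol as that of the (methoxycarbonyl)methyl member; with a difference of 0.2 kcal/mol no lower member is named.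

The 4-methoxyphenyl member has a reaction energy of -74.1 kcal/mol in free energy, the (methoxycarbonyl)methyl member one of -73.0 kcal/mol: a difference of 1.1 kcal/mol, and the 4-methoxyphenyl member lies lower.

The difference, the (methoxycarbonyl)methyl member's reaction energy less the 4-methoxyphenyl member's, is itself a reaction energy: that of a formal exchange, the (methoxycarbonyl)methyl member's reaction run forwards and the 4-methoxyphenyl member's run backwards.

On going from electronic energy to free energy the reaction energy of the 4-methoxyphenyl member shifts by +18.7 kcal/mol, the one of the (methoxycarbonyl)methyl member by +19.6 kcal/mol; the difference reads +0.2 kcal/mol in electronic energy and +1.1 kcal/mol in free energy and so changes by 0.9 kcal/mol.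

Within the class (175 counted pairs from 187 reactions), this change of the kind of energy shifts a reaction energy by 19.3 kcal/mol and the difference within a pair by 0.4 kcal/mol, median sizes; in eight pairs out of ten the difference changes by at most 0.8 kcal/mol; ranking is possible in electronic energy for 99 pairs: in free energy the ranking comes out the same in 82, opposite in none, too close to call in 17; this pair was itself counted.

If the pair is a new one of this class, estimate the difference in free energy by the one in electronic energy; eight times out of ten the two lie within 0.8 kcal/mol; in 82 of the 99 ranked pairs the lower member stays the same; one reaction energy alone shifts by 19.3 kcal/mol in the median, at least double the 0.4 kcal/mol of a difference; agreement between the two settings is counted; the accuracy of the harmonic treatment is a separate matter.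

This pair's own difference changes by 0.9 kcal/mol between the two settings, outside the rule's 0.8 kcal/mol; and a ranking is possible in free energy (the 4-methoxyphenyl member lower) but not in electronic energy.

How often such an estimate holds was counted on some computed cases of the class; for further cases it may hold less often.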